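The bonds to be made and broken can be read from the labelled reaction: `COC(OC)[C:5](=[O:2])[CH:9]=[C:6]=[O:10].C[C:3]#[CH:4]>>COC(OC)[c:5]1[o:2][cH:4][c:3](C)[c:6](=[O:10])[cH:9]1`. As drawn, from left to right, this step is a [4+2] cycloaddition of an alpha-oxoketene with an alkyne to a 4H-pyran-4-one. Two bonds form and none breaks: O2-C4 joins the carbonyl oxygen to the alkyne carbon that bears hydrogen, and C6-C3 joins the ketene carbon to the alkyne carbon that bears the methyl group. In the oxoketene, C6 is double-bonded to C9 and to O10; C9 carries one hydrogen and a single bond to C5, and C5 holds O2 and a dimethoxymethyl group. The other reactant is propyne, with C4 as its terminal carbon. The six-membered ring of the product contains O2, C4, C3, C6, C9 and C5. Within it, O2-C5 drops to a single bond, C5-C9 rises to a double bond, C9-C6 drops to a single bond, and C4-C3, triple in propyne, becomes a double bond. The zero of every barrier is the separated molecules; the barriers told here are electronic energies, all at B3LYP-D3(BJ)/def2-SVP; a solvent model enters by single points alone, on the geometries optimised in the gas phase. For this step the calculation gives a barrier of 18.6 kcal/mol in the gas phase and of 21.2 kcal/mol in a conductor-like polarizable continuum model of acetonitrile; that makes a shift of +2.6 kcal/mol. Across the 277 steps counted in this class, the same change of medium shifts the barrier by +2.6 kcal/mol in the median, and by +1.4 kcal/mol to +3.3 kcal/mol in eight of ten; this step, itself counted, lies within that span. With a further step of the class in view, add 2.6 kcal/mol to its barrier in the gas phase to estimate the one in the conductor-like model of acetonitrile; that estimate has a margin of 1.2 kcal/mol (so far does the span reach from its median); the margin tells how well the one medium's barrier can stand in for the other's, nothing on the continuum model's accuracy. Put to this step, the rule gives 18.6 kcal/mol plus 2.6 kcal/mol, or 21.2 kcal/mol: to the tenth the barrier computed in the conductor-like model of acetonitrile; without the 2.6 kcal/mol of the rule the gap is 2.6 kcal/mol.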